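`[CH:6]#[N+:7][S-:4].C[C:5](C)=[N:3]CC#N>>C[C:5]1(C)[S:4][N:7]=[CH:6][N:3]1CC#N`

`N#CC[C:6]#[N+:7][S-:4].C[C:5](C)=[N:3]CC#N>>C[C:5]1(C)[S:4][N:7]=[C:6](CC#N)[N:3]1CC#N`

The two reactions shown share their class: either one, taken from left to right as drawn, is a 1,3-dipolar cycloaddition of a nitrile sulfide to an imine.

The hydrogen member and the cyanomethyl member have one reactant in common on the left-hand side: the imine, with a double bond between N3 and C5, a cyanomethyl group on N3 and two methyl groups on C5. The other reactant in each is a nitrile sulfide, a chain of C6, N7 and S4 with a triple bond between C6 and N7, a positive formal charge on N7 and a negative formal charge on S4. The right-hand side of each holds a single uncharged molecule built on a five-membered ring of one sulfur, two nitrogen and two carbon atoms. Two bonds are new there: C6-N3 forms and S4-C5 forms. No bond is lost outright: C6-N7 drops to a double bond and N3-C5 drops to a single bond. The one group that is changed stands on C6: a hydrogen atom in the hydrogen member, a cyanomethyl group in the cyanomethyl member. C6 is an atom whose bonds change, and the group sits directly on it on both sides, on the end of the nitrile sulfide on the left and on the ring carbon between N3 and N7 on the right. In the cyanomethyl member, the methylene carbon of this group is the atom bonded to C6, and the cyano group is attached to that methylene carbon.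

What is compared throughout is the reaction energy at B3LYP-D3(BJ)/def2-SVP in the gas phase; lower means further towards the negative; at 1.0 kcal/mol or less apart, two reaction energies are too close to call; neither kind of energy has structures of its own: structures and harmonic frequencies are those of B3LYP-D3(BJ)/def2-SVP; a reaction energy is, for both members, the difference between the separate, relaxed molecules of the two sides, left-hand side subtracted from right-hand side; free energy is meant at 298.15 K, with each molecule as an ideal gas at 1 atm; two molecules end as one in both reactions: translation and rotation are given up for vibration, a loss of entropy that the free energy counts and the electronic energy does not. Taken in electronic energy, the reaction energy is -43.4 kcal/mol in the hydrogen member's case and -48.2 kcal/mol in the cyanomethyl member's: a difference of 4.8 kcal/mol, and the cyanomethyl member lies lower. In free energy the reaction energy of the hydrogen member is -26.6 kcal/mol and that of the cyanomethyl member -29.4 kcal/mol; the two differ by 2.8 kcal/mol, with the cyanomethyl member the lower. The cyanomethyl member's reaction energy less the hydrogen member's equals the energy of an exchange on paper, in which the cyanomethyl member's reaction runs forwards and the hydrogen member's backwards. As the kind of energy changes, the hydrogen member's reaction energy shifts by +16.8 kcal/mol, the cyanomethyl member's by +18.8 kcal/mol; that takes the difference from -4.8 kcal/mol to -2.8 kcal/mol: a change of 2.0 kcal/mol. For 67 pairs from 56 reactions of the class, signs aside, the median is 17.4 kcal/mol for a reaction energy's shift and 0.6 kcal/mol for a difference's change, and 2.0 kcal/mol bounds the change in eight pairs out of ten; a lower member is named in electronic energy in 51 pairs; in free energy that member stays lower in 47, gives way in none, and the call is too close in 4; this pair is part of that count. On a further pair from this class, carry the difference in electronic energy over unchanged; eight times out of ten the difference in free energy lies within 2.0 kcal/mol of that; in 47 of the 51 ranked pairs the lower member stays the same; for a single reaction energy the median shift is 17.4 kcal/mol, two times the difference's 0.6 kcal/mol or more; agreement between the two settings is counted; the accuracy of the harmonic treatment is a separate matter. For this pair the rule is off by 2.0 kcal/mol, a miss within the 2.0 kcal/mol that covers eight pairs in ten; in electronic energy as in free energy, the lower reaction energy belongs to the cyanomethyl member.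

How often such an estimate holds was counted on some computed cases of the class; for further cases it may hold less often.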